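Note to self, reading the drawing `CS[C@H]1[C@@H](C)[C@@H:2]2[C:1](=O)[O:6][C@H:8]1[CH:9]=[CH:3]2>>O=[C:1]=[O:6].CS[C@H]1[C@@H](C)[CH:2]=[CH:3][CH:9]=[CH:8]1`: C2 bears the carbonyl carbon C1, C8 bears the ester oxygen O6, and C1 and O6 are bonded to each other. The step drawn here, read from left to right, is a retro-Diels-Alder loss of carbon dioxide from the bicyclic adduct of a 2-pyrone and an alkene. The reactant `CS[C@H]1[C@@H](C)[C@H:2]2[CH:3]=[CH:9][C@@H:8]1[O:6][C:1]2=O` is a single molecule in which C2 and C8 are linked by three two-atom bridges: C1 with O6, C3 with C9 through their double bond, and two unlabelled carbons. One of those two, bonded to C2, bears a methyl group; the other, bonded to C8, bears a methylthio group. C2 and C8 each carry one hydrogen as well. The product side has two molecules. One is carbon dioxide, `O=[C:1]=[O:6]`, built from C1, O6 and the carbonyl oxygen of the reactant. The other, `CS[C@@H]1[CH:8]=[CH:9][CH:3]=[CH:2][C@@H]1C`, is a cyclohexadiene: a ring of six carbons with a methyl group and a methylthio group on neighbouring carbons. Two bonds break, C2-C1 and C8-O6, and no bond forms between atoms that were unbonded in the reactant. In the ring, C2-C3 rises to a double bond, C9-C8 rises to a double bond, and C3-C9 drops to a single bond. In the departing molecule, O6-C1 rises to a double bond. Both levels are run on one set of geometries, from B3LYP-D3(BJ)/def2-SVP; reaction energies are differences between the separate, relaxed molecules of the two sides; all energies are electronic energies in the gas phase. For this step the calculation gives a reaction energy of -11.7 kcal/mol at B3LYP/def2-SVP and of -7.0 kcal/mol at B3LYP-D3(BJ)/def2-SVP: a shift of +4.7 kcal/mol. In this class, with 384 steps counted, the median shift is +6.2 kcal/mol, with eight of ten between +5.5 kcal/mol and +7.2 kcal/mol; this step, one of those counted, lies under that span. As to a further step of the class, the reaction energy at B3LYP-D3(BJ)/def2-SVP is estimated as the one at B3LYP/def2-SVP plus 6.2 kcal/mol, give or take 1.0 kcal/mol, that span's farthest reach from its median; such a margin covers the move from one level to the other and says nothing of the error left at the second. For this step the rule yields -11.7 kcal/mol plus 6.2 kcal/mol, that is -5.5 kcal/mol, where B3LYP-D3(BJ)/def2-SVP gives -7.0 kcal/mol, 1.5 kcal/mol away, outside the margin.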